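`CCC[C:2](=[CH2:7])[N-:9][N+:5]#[C:8]C`

Take the bond you have to make, C8-C7, and find its two atoms in the reaction as drawn: `CCC[C:2](=[CH2:7])[N-:9][N+:5]#[C:8]C>>CCC[C:2]1=[N:9][N:5]=[C:8](C)[CH2:7]1`. As drawn, from left to right, this step is a 1,5-electrocyclisation of an N-vinyl nitrile imine. Now walk along the reactant, `[CH2:7]=[C:2](CCC)[N-:9][N+:5]#[C:8]C`, with me. Where do you begin? At C7, a methylene end carrying two hydrogens and joined by a double bond to C2. C2 bears the propyl group and a single bond to N9. N9 carries the negative formal charge and has no substituent of its own. Its neighbour N5 carries the positive formal charge, and N5 is joined by a triple bond to C8, which bears the methyl group. So you have an open chain of five heavy atoms, C7, C2, N9, N5 and C8, with a carbon at each end. What has to happen at those ends? C8 and C7 are linked by the new bond, and the chain closes. And the bonds in between? C2-C7 drops to a single bond. N9-C2 rises to a double bond. C8-N5 drops from a triple bond to a double bond. N9-N5 is drawn as a single bond on both sides of the arrow. What becomes of the two formal charges? They are gone from the drawn product. That product, `CCC[C:2]1=[N:9][N:5]=[C:8](C)[CH2:7]1`, is a neutral five-membered ring with two neighbouring nitrogens and two carbon-nitrogen double bonds, and C7 is now the ring methylene between C2 and C8.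

In this class one molecule passes through the saddle point; level, geometries and harmonic frequencies: B3LYP-D3(BJ)/def2-SVP, gas phase; both barriers count from the reactant at its lowest located minimum. Added here is the change in zero-point energy, the energy that a molecule's vibrations keep even at absolute zero. In electronic energy 18.1 kcal/mol, with zero-point energy 17.2 kcal/mol: this reaction's correction comes to -0.9 kcal/mol. In the 99 reactions counted for this class the median correction is -0.7 kcal/mol, four in five from -0.8 kcal/mol to -0.5 kcal/mol. Taking 0.7 kcal/mol off the electronic barrier of each of these reactions gave the one with zero-point energy to within 0.2 kcal/mol in at least four cases in five: the margin to keep. 18.1 kcal/mol less 0.7 kcal/mol leaves 17.4 kcal/mol; computed: 17.2 kcal/mol; the gap, 0.2 kcal/mol, lies inside the margin.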